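The methoxymethyl member: `COC[N:6]=[N+:5]=[N-:2].C[C:1](C=O)=[CH2:4]>>COC[N:6]1[N:5]=[N:2][CH2:4][C@:1]1(C)C=O`

The methyl member: `C[N:6]=[N+:5]=[N-:2].C[C:1](C=O)=[CH2:4]>>C[N:6]1[N:5]=[N:2][CH2:4][C@:1]1(C)C=O`

Taken from left to right as drawn, each of the two reactions is a 1,3-dipolar cycloaddition of an azide to an alkene.

One group separates the two drawings: N6 carries a methoxymethyl group in the methoxymethyl member and a methyl group in the methyl member. On the left-hand side of each reaction stand two separate molecules: the azide, with its chain N6, N5, N2, and an alkene whose double bond joins C1 to C4. The alkene is the same in both members; C1 bears a methyl group and an aldehyde group, and C4 is a methylene end. On the right-hand side stands one molecule, with a five-membered ring of N6, N5, N2, C4 and C1. The right-hand side has two bonds that the left-hand side lacks: N6-C1 and N2-C4 are new bonds. N6-N5 drops to a single bond, and C1-C4 drops to a single bond. The positive charge drawn on N5 and the negative charge drawn on N2 are absent from the right-hand side. The changed group stands directly on N6, an atom whose bonds change, on both sides: at the end of the azide chain on the left, on a ring nitrogen on the right. In the methoxymethyl member, the carbon bonded to N6 carries the oxygen of the group, and that oxygen is bonded to no atom whose bonds change.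

The four numbers rest on the structures optimised at B3LYP-D3(BJ)/def2-SVP; two reaction energies within 1.0 kcal/mol of each other are too close to call; otherwise the more negative one is named as the lower; only the level changes; the reaction energies stay electronic and in the gas phase; a reaction energy is, for both members, the difference between the separate, relaxed molecules of the two sides, left-hand side subtracted from right-hand side.

For the reaction energy at B3LYP/def2-SVP the calculation returns -17.6 kcal/mol for the methoxymethyl member and -17.4 kcal/mol for the methyl member; with a difference of 0.2 kcal/mol no lower member is named.

At B3LYP-D3(BJ)/def2-SVP the reaction energy of the methoxymethyl member is -25.7 kcal/mol and that of the methyl member -24.3 kcal/mol; the difference comes to 1.4 kcal/mol, and the lower value belongs to the methoxymethyl member.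

The methyl member's reaction energy less the methoxymethyl member's equals the energy of an exchange on paper, in which the methyl member's reaction runs forwards and the methoxymethyl member's backwards.

From B3LYP/def2-SVP to B3LYP-D3(BJ)/def2-SVP, -8.1 kcal/mol is the shift of the methoxymethyl member's reaction energy and -6.9 kcal/mol that of the methyl member's: the difference goes from +0.2 kcal/mol to +1.4 kcal/mol, a change of 1.2 kcal/mol.

For 837 counted pairs from 758 reactions of the class, by size, reaction energies shift by 7.1 kcal/mol in the median and differences change by 0.6 kcal/mol; eight in ten differences change by no more than 1.2 kcal/mol; for the 578 pairs that can be ranked at B3LYP/def2-SVP, the ranking at B3LYP-D3(BJ)/def2-SVP is the same in 501, reversed in none and too close to call in 77; this pair was itself counted for the class.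

If a pair is a new one of this class, no correction is applied: the difference at B3LYP/def2-SVP is taken over at B3LYP-D3(BJ)/def2-SVP, and eight times out of ten that misses by 1.2 kcal/mol or less; of the 578 ranked pairs the ranking survives in 501; one reaction energy alone shifts by 7.1 kcal/mol in the median, at least double the 0.6 kcal/mol of a difference; the accuracy of either level is not what these counts test.

Carried over unchanged, this pair's difference would be off by 1.2 kcal/mol, within the 1.2 kcal/mol allowed; at B3LYP/def2-SVP no lower member can be named, while at B3LYP-D3(BJ)/def2-SVP the methoxymethyl member lies lower.

How often such an estimate holds was counted on some computed cases of the class; for further cases it may hold less often.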